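The reactant `C[CH:6]([C:4](O)=[O:9])[CH:7](NN)[OH:3]` carries its reacting atoms in a short chain. C6 bears a methyl group and is joined on one side to C4, the carbon of a carboxylic acid group, and on the other side to C7. C7 holds a hydrazino group and the hydroxyl oxygen O3, which in turn holds H3. O9 is the doubly bonded oxygen on C4; the second oxygen on C4 keeps its own hydrogen throughout. The products are `C[CH:6]=[C:4](O)[OH:9]` and `NN[CH:7]=[O:3]`. To get there, O9-H3 forms, H3-O3 breaks and C6-C7 breaks. In the drawn structures C7-O3 rises to a double bond, C4-C6 rises to a double bond, and C4-O9 drops to a single bond. At the transition state the reacting atoms H3, O3, C7, C6, C4 and O9 form a ring of six atoms.

From the structures alone one would expect the cyclic arrangement to let hydrogen transfer and carbon-carbon cleavage pass through a single saddle point with no intermediate. The forecaster reasoned that the light hydrogen should hop easily from oxygen to oxygen, so that the hydrogen transfer would come earlier than the cleavage of the heavy-atom bond. The forecaster thought that the products should lie above the reactant and push the saddle point toward the product side, while the hydrogen transfer was expected to pull it back to the middle. The forecaster argued that the hydrazino group on C7 should ease the cleavage, yet it still expected a costly gas-phase fragmentation.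

Two conventions are needed to follow the path. For the energies, energies are given in electronic energy at B3LYP-D3(BJ)/def2-SVP in the gas phase, unless something else is named, and a barrier is counted from the minimum at the reactant end of the path. For the bonds, by bond order is meant the Wiberg bond order in the IAO basis, by charge the IAO charge.

The place to look near the reactant end is the hydroxyl hydrogen between its two oxygens, and the carbon-carbon bond across the ring: at 24% of the stretch of the path in which the bonds change the electronic energy at B3LYP-D3(BJ)/def2-SVP in the gas phase is 14.4 kcal/mol above the minimum at the reactant end of the path, with O9-H3 at 1.62 Å (bond order 0.12), H3-O3 at 0.99 Å (0.74), C6-C7 at 1.91 Å (0.68).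

Where does the top of the profile lie? In the calculation, the transition state lies at 63% of the stretch of the path in which the bonds change. The profile has a barrier in electronic energy above the minimum at the reactant end of the path at B3LYP-D3(BJ)/def2-SVP in the gas phase that comes to 23.8 kcal/mol. Single-point energies on the same geometries yield a barrier in electronic energy above the minimum at the reactant end of the path at ωB97M-V/def2-TZVP//B3LYP-D3(BJ)/def2-SVP in the gas phase that comes to 31.4 kcal/mol. As to the height, the blind forecast of 36.0 kcal/mol for the barrier in electronic energy above the minimum at the reactant end of the path at B3LYP-D3(BJ)/def2-SVP in the gas phase lies 12.2 kcal/mol over the calculated value. The blind forecast that the transition state would be central holds: judged by how far the bond changes have come, the transition state is central.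

Beyond the top the same three bonds are the ones to inspect again, now with the two fragments in view: at 76% of the stretch of the path in which the bonds change the electronic energy at B3LYP-D3(BJ)/def2-SVP in the gas phase is 18.8 kcal/mol above the minimum at the reactant end of the path, with O9-H3 at 1.04 Å (bond order 0.62), H3-O3 at 1.41 Å (0.24), C6-C7 at 2.43 Å (0.14).

The two bonds to hydrogen can be set against each other: along the path H3-O3 and O9-H3 change together. Regarding the number of stages, the blind forecast that the path would run in one stage holds: the path runs in one stage. Turning to the sequence of hydrogen transfer and cleavage: the forecast that O9-H3 would change before C6-C7 along the path has the numbers leaning against it: they put C6-C7 ahead, though not by enough on every measure for a firm call.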